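How much of this transition state could anyone work out from the structures alone?

Take it in order. The forecaster could see the structures, the bonds that change, the level and the medium, and it could see no number from the calculation. Here is the step it saw: `COC(=O)[c:1]1c(=O)o[cH:8][cH:3][cH:4]1.c1csc([CH:9]=[CH2:7])c1>>COC(=O)[C@:1]12C(=O)O[C@H:8]([CH:3]=[CH:4]1)[C@@H:9](c1cccs1)[CH2:7]2`. The step drawn here, read from left to right, is a Diels-Alder reaction of a 2-pyrone with an alkene. Partner A is `COC(=O)[c:1]1[cH:4][cH:3][cH:8]oc1=O`, which bears C1, C3, C4 and C8, and partner B is `[CH2:7]=[CH:9]c1cccs1`, which bears C7 and C9.

Read the drawing first. C1 bears the ester group and stands next to the lactone carbonyl. C8 is bonded to the ring oxygen, and C4 and C3 link C1 to C8 along the ring. C7 is the methylene end of the vinyl group, and C9 carries the thiophene ring. Two bonds form, C1-C7 and C8-C9, and the product holds a double bond between C3 and C4, while C7-C9, C1-C4 and C3-C8 drop to single bonds.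

Now follow the forecaster's thinking. The forecaster reasoned, mistakenly, that the ester group and the lactone carbonyl made C1 the most electron-poor end of the four-carbon chain; in fact they make the far end, C8, the electron-poor one. It reasoned that the thiophene ring pushed electron density onto C7. The forecaster concluded that C1-C7 should therefore run ahead of the other new bond. It expected C8-C9 to lag because, by the same mistake, it took C8 for the less electrophilic end of the chain. The forecaster also argued that the thiophene ring on C9 would discourage approach at that carbon. Both lengths were guessed on these lines, and C8-C9 was expected to stay the longer of the two.

For the height of the climb, the forecaster weighed two things. It thought that the pyrone would give up some stabilization on reacting. It judged that the ester-bearing ring and the alkene with its thiophene ring should match well. From this balance it arrived at a figure for the barrier. The forecaster concluded that the transition state should be central because the forming bonds would still be long.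

Let us begin with the barrier. Barriers are counted from the separated molecules; unless something else is named they are given in electronic energy, in the gas phase, at ωB97M-V/def2-TZVP//B3LYP-D3(BJ)/def2-SVP. On the geometries optimised at B3LYP-D3(BJ)/def2-SVP, the saddle point's and those of the minima on both sides, the barrier in electronic energy above the separated molecules in the gas phase comes to 15.3 kcal/mol at B3LYP-D3(BJ)/def2-SVP, 15.5 kcal/mol at B3LYP-D3(BJ)/6-31G(d), 16.1 kcal/mol at M06-2X/6-31G(d), 22.5 kcal/mol at ωB97X-D/def2-TZVP and 19.4 kcal/mol at ωB97M-V/def2-TZVP. The blind forecast of 19.0 kcal/mol for the barrier in electronic energy above the separated molecules at ωB97M-V/def2-TZVP//B3LYP-D3(BJ)/def2-SVP in the gas phase came out 0.4 kcal/mol too low, which counts as a hit.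

Next come the forming bonds. The optimised saddle point has C1-C7 measuring 2.14 Å at the transition state. The forecast of 2.10 Å for C1-C7 came out 0.04 Å too short, which counts as a hit. The other new bond stands with C8-C9 measuring 2.21 Å. The forecast of 2.62 Å for C8-C9 came out 0.41 Å too long.

How much does it cost each partner to reach that shape? The electronic distortion energy of partner A at B3LYP-D3(BJ)/def2-SVP in the gas phase, 24.2 kcal/mol, is larger than that of partner B, 13.3 kcal/mol. Against that stands an electronic interaction energy of -22.3 kcal/mol between the two distorted partners at the transition state at B3LYP-D3(BJ)/def2-SVP in the gas phase.

Now the frontier orbitals. The gap from the HOMO of partner B to the LUMO of partner A at B3LYP-D3(BJ)/def2-SVP, 3.5 eV, is smaller than the gap from the HOMO of partner A to the LUMO of partner B at B3LYP-D3(BJ)/def2-SVP, 5.7 eV.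

The bond orders are of Wiberg's kind, in the IAO basis and the charges are IAO charges, at B3LYP-D3(BJ)/def2-SVP. Charge moves between the partners, and partner B has given up 0.06 e of charge at the transition state. The new bonds appear in the calculation with C1-C7 with a bond order of 0.43 at the transition state and C8-C9 with a bond order of 0.37. Around the ring of partner A stand C4-C3 with a bond order of 1.54, C1-C4 with a bond order of 1.26 and C3-C8 with a bond order of 1.32. The old vinyl bond appears as C7-C9 with a bond order of 1.38. Along the path C1-C7 and C8-C9 change together, and along the path the bonds change in one stage. The two forming bonds have made 42% of their change in bond order on average at the transition state. The blind forecast that the transition state would be central holds: the saddle point is central.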